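What sits on the reacting atoms in `N[c:4]1[cH:5]o[cH:6][c:1]1N>>N[C:4]1=[C:1](N)[C@@H:6]2O[C@@H:5]21`? You find an amino group on C1 and another on C4, and these two carbons are neighbours in the ring; C5 and C6 carry one hydrogen each, and each of them stands next to the ring oxygen. A carbon-carbon bond forms, an aromatic carbon-carbon bond becomes a double bond, two aromatic carbon-carbon bonds become single bonds and two aromatic carbon-oxygen bonds become single bonds: this pattern the step shares with the other members of its class, steps that start from one molecule, all from a public data set, all recomputed at one level. Of a structure only the changing bonds, and which of them have an atom in common, decide on membership; 10 non-hydrogen atoms is the largest member's size. What is the starting molecule? You are looking at a furan, a five-membered ring of four carbons and one oxygen. Drawn with alternating bonds, it has double bonds at C1-C6 and C4-C5 and a single bond at C1-C4. Where does the new bond go? The oxygen stands between C5 and C6, and these two carbons share no bond. In this step C6-C5 forms across the ring. What happens to the three other carbon-carbon bonds? C1-C6 drops to a single bond, C4-C5 drops to a single bond, and C1-C4 rises to a double bond. What do you have in the product? You have a four-membered ring of C1, C4, C5 and C6 and a three-membered ring of C5, C6 and the oxygen, and the two rings share the new bond. C5 and C6 each now bear one hydrogen, the oxygen and two ring carbons. C1 and C4 each bear an amino group and stand at the two ends of the new double bond. Measured from the minimum at the reactant end of the path, the two barriers share one level, B3LYP-D3(BJ)/def2-SVP, which also gave geometries and harmonic frequencies; the gas counts as ideal, 1 atm, 298.15 K; in this class one molecule passes through the saddle point. A free energy of activation holds more than the electronic barrier: the changes in zero-point energy and thermal enthalpy, and the entropy change times minus the temperature. This step has an electronic barrier of 96.5 kcal/mol; in free energy it stands at 92.9 kcal/mol: a correction of -3.6 kcal/mol. -0.6 kcal/mol is the entropy term by itself: translation and nearly all rotation of the single molecule carry through to the saddle point unchanged. Among 57 steps of this class the correction runs from -3.5 kcal/mol to -1.8 kcal/mol in four cases of five, with -2.7 kcal/mol as its median; the step told here lies under that range. The rule to carry over: electronic barrier less 2.7 kcal/mol gives the barrier in free energy, within 0.9 kcal/mol for at least four in five counted steps. Tried on this step: 96.5 kcal/mol with 2.7 kcal/mol taken off comes to 93.8 kcal/mol; the calculation gives 92.9 kcal/mol: 0.9 kcal/mol off, inside the margin; the margin is the greater distance from the median to an end of the range, so a step past the end nearer the median may still fall inside it.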